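The question: how does the reaction `O=CC1(C=O)CC(=[S:7])C1.FC(F)(F)[C:8](=[O:9])[O:1][OH:2]>>O=CC1(C=O)CC(=[S:7]=[O:2])C1.FC(F)(F)[C:8]([OH:9])=[O:1]` run along its path, and how high is its barrier?

The thiocarbonyl compound has a four-membered carbon ring. S7 is doubly bonded to one ring carbon, and the ring carbon across from it bears two formyl groups. In the peracid, O2 carries H2 and is bonded to O1, while O1 sits on the carbonyl carbon C8, which also bears O9 and the trifluoromethyl group. As drawn, from left to right, this step is an oxidation of a thiocarbonyl compound at sulfur to a sulfine (a thiocarbonyl oxide) by a peracid. The products are the sulfine `O=CC1(C=O)CC(=[S:7]=[O:2])C1` and the carboxylic acid `[O:1]=[C:8]([OH:9])C(F)(F)F`. As drawn, S7-O2 forms, H2-O9 forms, O2-H2 breaks and O2-O1 breaks.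

The forecaster reasoned that S7 would be the nucleophile and that it would attack O2 along the axis of O2-O1. The forecaster thought the trifluoromethyl group would make the peroxide far more electrophilic than an ordinary peracid. The forecaster reasoned that such a sulfur and such a peroxide should give a low barrier. The forecaster expected O2-O1 to stretch first. H2 should stay on O2 through the transition state and should move to O9 only after O2-O1 was essentially gone. The forecaster judged that the transition state would be central, with O2-O1 lengthened and the proton untouched. The forecaster concluded that the path would run in two stages: oxygen transfer, then proton relocation.

For the path, unless the sentence names something else, read every energy as electronic energy at B3LYP-D3(BJ)/def2-SVP in the gas phase and every barrier as measured from the complex of the two partners. Likewise, by bond order is meant the Wiberg bond order in the IAO basis, by charge the IAO charge.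

In the calculation, the atoms to watch are S7 and O2: 2% of the way along the stretch of the path in which the bonds change, the electronic energy at B3LYP-D3(BJ)/def2-SVP in the gas phase lies 8.3 kcal/mol above the complex of the two partners; S7-O2 measures 2.56 Å (bond order 0.11), H2-O9 measures 1.88 Å (0.07), O2-H2 measures 0.99 Å (0.77), O2-O1 measures 1.50 Å (0.86).

Where does the transition state lie? 31% of the stretch of the path in which the bonds change lies before the transition state. The blind forecast that the transition state would be central does not hold: the four forming and breaking bonds have made 22% of their change in bond order at the transition state, on average: by that measure (under 40% early, over 60% late) it is early; where it lies on the way, in per cent of the stretch, is another measure.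

How high does it stand? The climb comes out as a barrier that comes to 17.7 kcal/mol in electronic energy above the complex of the two partners at ωB97M-V/def2-TZVP//B3LYP-D3(BJ)/def2-SVP in the gas phase. Beside it stands a barrier that comes to 11.6 kcal/mol in electronic energy above the complex of the two partners at B3LYP-D3(BJ)/def2-SVP in the gas phase. The blind forecast of 10.0 kcal/mol for the barrier in electronic energy above the complex of the two partners at B3LYP-D3(BJ)/def2-SVP in the gas phase came out 1.6 kcal/mol too low, which counts as a hit.

In what order do the two bonds on O2 change? The blind forecast that O2-O1 would change before O2-H2 along the path holds: along the path O2-O1 changes before O2-H2. In numbers, O2-O1 is half changed at 36% of the stretch of the path in which the bonds change, and O2-H2 is half changed at 92% of that stretch. The atom H2 passes from O2 to O9, and along the path H2-O9 and O2-H2 change together. At S7, along the path O2-H2 lags behind S7-O2. For the shape of the whole path, the blind forecast that the path would run in two stages does not hold: along the path the bonds change in one stage.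

The bonds to read next are O2-O1 and O2-H2: 76% of the way along the stretch of the path in which the bonds change, the electronic energy at B3LYP-D3(BJ)/def2-SVP in the gas phase lies 0.6 kcal/mol below the complex of the two partners; S7-O2 measures 1.72 Å (bond order 0.92), H2-O9 measures 1.68 Å (0.20), O2-H2 measures 1.06 Å (0.64), O2-O1 measures 2.24 Å (0.09). The point at 76% of that stretch is not the path's end: its energy stands 46.7 kcal/mol above the minimum at the product end of the path. The calculation gives a reaction energy that comes to -47.3 kcal/mol in electronic energy between the minima at the two ends of the path at B3LYP-D3(BJ)/def2-SVP in the gas phase. The def2-SVP basis is too small for the bonds of oxidised sulfur. For steps of this kind the more reliable ωB97M-V/def2-TZVP puts the reaction energy about 10 kcal/mol lower than B3LYP-D3(BJ)/def2-SVP does, which would make it about -57 kcal/mol for this step.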